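What sits on the reacting atoms? The step as drawn is `c1(O)c(cccc1O)/[CH:7]=[CH:2]/C(OCCCc1ccccc1)=O.[cH:4]1[cH:8]o[cH:6][cH:5]1>>c1ccc(CCCOC([C@H:2]2[C@H:7](c3c(c(ccc3)O)O)[C@H:8]3[CH:4]=[CH:5][C@@H:6]2O3)=O)cc1`. C2 carries the ester group, bonded through its carbonyl carbon. C7 carries a benzene ring with two hydroxyl groups. In the furan, C8 and C6 are the carbons bonded to the ring oxygen, and C4 and C5 lie between them. Between the two sides, C7-C8 and C2-C6 form, and C2-C7 drops to a single bond. In the product, the ring oxygen bridges C8 and C6, and a double bond joins C4 and C5. Read left to right, the step is a Diels-Alder reaction.

What barrier should these groups give? The forecaster saw the drawings, the bonds that change, the method and the questions, and no number. The forecaster reasoned that the furan would be a poor diene because it would have to give up its aromatic stabilisation. It argued that one ester group would activate the alkene only weakly, and that conjugation with the electron-rich ring would lower its electrophilicity further. The forecaster expected dispersion contact between the furan and the aromatic and ester groups to offset part of this in electronic energy.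

And which forming bond should be the shorter? The forecaster reasoned that the ester group would make C7 the more electrophilic end. It expected C8 to attack there with negative charge building up on C2 beside the ester. The forecaster concluded that C7-C8 would be the shorter forming bond. It judged that the aryl group on C7 would keep the difference between the two bonds moderate. OrbMol v2 (a neural network potential) supplied energies and geometries. The potential aims to copy ωB97M-V/def2-TZVPD. Geometries and energies both carry a correction from a small network trained on similar steps at the potential's target DFT level.

How long are the two bonds at the transition state? C7-C8 at the saddle point, 2.07 Å, is shorter than C2-C6, 2.11 Å. The blind guess of 2.10 Å for C7-C8 at the transition state lay 0.03 Å too long. The guess of 2.33 Å for C2-C6 was 0.22 Å too long. For comparison, the optimised product has C7-C8 measuring 1.57 Å at the end of the path and a C2-C6 distance of 1.56 Å in the path's last minimum.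

Length alone leaves open what the electrons are doing, so what do the bond orders say? GFN2-xTB gave both the charges and the Wiberg bond orders. The saddle point shows a bond order of 0.39 for C7-C8 at the saddle and a bond order of 0.36 for C2-C6. The alkene bond there has a bond order of 1.38 for C2-C7. Around the furan ring the computation returns a bond order of 1.30 for C8-C4, a bond order of 1.56 for C4-C5 and a bond order of 1.29 for C5-C6.

How high is the barrier? The measure is gas-phase electronic energy, from the separate molecules. The calculation arrives at a 20.8 kcal/mol barrier. The blind guess of 23.0 kcal/mol for the barrier lay 2.2 kcal/mol too high. A single starting conformer lies behind the barrier.

The last thing to ask about is the balance between the two sides. This step has an energy of reaction of -9.5 kcal/mol, between the separate, relaxed molecules of both sides. The carbonyl group on the alkene lies under the diene (endo), and the other approach is not told here.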